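`CC(=O)OC[C:9]1=[CH:1][C@H:2](C)[S:8](=O)(=O)[CH2:5]1>>CC(=O)OC[C:9](/[CH:1]=[CH:2]/C)=[CH2:5].O=[S:8]=O`

`CC(C)(C)[C:9]1=[CH:1][C@H:2](C)[S:8](=O)(=O)[CH2:5]1>>CC(C)(C)[C:9](/[CH:1]=[CH:2]/C)=[CH2:5].O=[S:8]=O`

One class holds both reactions shown: taken from left to right as drawn, either one is a cheletropic loss of sulfur dioxide from a 3-sulfolene to a diene.

The two reactions differ at one position, C9, which carries an acetoxymethyl group in the acetoxymethyl member and a tert-butyl group in the tert-butyl member. On the left-hand side of each stands one molecule, a five-membered ring of C9, C1, C2, S8 and C5, with a double bond between C9 and C1, two oxygen atoms on S8 and a methyl group on C2. On the right-hand side stand two molecules: sulfur dioxide, which holds S8 and its two oxygen atoms, and an open-chain diene running from C5 through C9 and C1 to C2. The changes between the two sides are the same in both members. C2-S8 breaks and C5-S8 breaks, so the ring is gone and S8 keeps no bond to carbon. C2-C1 rises to a double bond, C9-C5 rises to a double bond, and C1-C9 drops to a single bond. The varied group stands on C9 on both sides, directly on an atom whose two carbon-carbon bonds change. C9 is next to C5, an end of C5-S8, and two bonds from C2, an end of C2-S8.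

Gas phase and electronic energy are common to the four reaction energies; two reaction energies within 1.0 kcal/mol of each other are too close to call; otherwise the more negative one is named as the lower; either member's reaction energy is a difference between the separate, relaxed molecules of the two sides: right-hand side less left-hand side; structures are not part of the comparison: reactants and products are those optimised at B3LYP-D3(BJ)/def2-SVP for both levels.

The acetoxymethyl member has a reaction energy of 8.8 kcal/mol at B3LYP-D3(BJ)/def2-SVP, the tert-butyl member one of 13.5 kcal/mol: the acetoxymethyl member is lower in reaction energy by 4.7 kcal/mol.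

The reaction energies at B3LYP-D3(BJ)/def2-TZVP are 13.1 kcal/mol (the acetoxymethyl member) and 17.5 kcal/mol (the tert-butyl member), so that the acetoxymethyl member lies 4.4 kcal/mol lower.

The tert-butyl member's reaction energy less the acetoxymethyl member's equals the energy of an exchange on paper, in which the tert-butyl member's reaction runs forwards and the acetoxymethyl member's backwards.

The acetoxymethyl member's reaction energy shifts by +4.3 kcal/mol between B3LYP-D3(BJ)/def2-SVP and B3LYP-D3(BJ)/def2-TZVP; the tert-butyl member's shifts by +4.0 kcal/mol: the difference goes from +4.7 kcal/mol to +4.4 kcal/mol, a change of 0.3 kcal/mol.

In this class, where 397 pairs of 293 reactions are counted, signs aside, the median is 4.3 kcal/mol for a reaction energy's shift and 0.5 kcal/mol for a difference's change, and 1.1 kcal/mol bounds the change in eight pairs out of ten; a lower member is named at B3LYP-D3(BJ)/def2-SVP in 300 pairs; at B3LYP-D3(BJ)/def2-TZVP that member stays lower in 274, gives way in none, and the call is too close in 26; this pair was itself counted.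

In the case of one more pair from this class, the difference at B3LYP-D3(BJ)/def2-SVP is kept as the estimate at B3LYP-D3(BJ)/def2-TZVP, with 1.1 kcal/mol either way covering eight cases out of ten; in 274 of the 300 ranked pairs the lower member stays the same; one reaction energy alone shifts by 4.3 kcal/mol in the median, at least double the 0.5 kcal/mol of a difference; agreement between the two settings is counted; the accuracy of either level is a separate matter.

For this pair the rule is off by 0.3 kcal/mol, a miss within the 1.1 kcal/mol that covers eight pairs in ten; at B3LYP-D3(BJ)/def2-SVP as at B3LYP-D3(BJ)/def2-TZVP, the lower reaction energy belongs to the acetoxymethyl member.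

How often such an estimate holds was counted on some computed cases of the class; for further cases it may hold less often.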